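Question: in `C/[CH:5]=[CH:2]/[CH2:4][O:1]/[CH:7]=[CH:6]/C(=O)C(F)(F)F>>C[C@@H:5]([CH:2]=[CH2:4])[C@H:6](C(=O)C(F)(F)F)[CH:7]=[O:1]`, which has come furthest at the transition state, the bond between the ether oxygen and the allylic methylene carbon, or the new bond between the methyl-bearing alkene carbon and the enol ether carbon next to the trifluoroacetyl group?

Answer: The reactant `C/[CH:5]=[CH:2]/[CH2:4][O:1]/[CH:7]=[CH:6]/C(=O)C(F)(F)F` is drawn as a crotyl group joined through an ether oxygen to an alkene that bears a trifluoroacetyl group, and the product `C[C@@H:5]([CH:2]=[CH2:4])[C@H:6](C(=O)C(F)(F)F)[CH:7]=[O:1]` is drawn as an aldehyde with a vinyl group. C6-C5 forms and O1-C4 breaks. At the transition state the reacting atoms make a ring of six atoms in a boat shape.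

In the order reactant end of the path, transition state, product end, the bonds that change have these Wiberg orders (IAO basis, at B3LYP-D3(BJ)/def2-SVP): C6-C5 0.00, 0.23, 0.91; O1-C4 0.91, 0.29, 0.00; C7-O1 1.19, 1.55, 1.94; C4-C2 1.03, 1.48, 1.97; C6-C7 1.64, 1.34, 0.96; C2-C5 1.91, 1.46, 1.01.

O1-C4 is the ether link to the allylic methylene group, and C6-C5 joins the two outer alkene carbons; in the calculation, at the transition state O1-C4, which breaks, has gone through 68% of its change in bond order, the most among the bonds that form or break, and C6-C5, which forms, through 25%, the least. The synchronicity at the transition state is 0.54: it is counted only over the bonds that form or break (C6-C5 and O1-C4), not over those that only change their order, and 1 would mean that all of them have gone through the same share of their change in bond order. The transition state has a single imaginary frequency of 298i cm-1; of the stretching of the two forming and breaking bonds in that mode O1-C4 makes up the largest share, 64%.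

Atom by atom, the IAO charge, at B3LYP-D3(BJ)/def2-SVP, in e at the reactant end of the path, the transition state, the product end: C6 -0.31, -0.29, -0.21; C7 0.15, 0.20, 0.27; O1 -0.28, -0.41, -0.36; C4 -0.05, -0.11, -0.29; C2 -0.17, -0.17, -0.13; C5 -0.10, -0.01, -0.07.

O1 is the ether oxygen of the reactant, set between the allylic methylene group and the alkene carbon C7, and it is drawn as the aldehyde oxygen of the product; by the computed charges, the largest shift toward negative charge among the labelled atoms on the way to the transition state is O1's: 0.13 e. Added up over the changing bonds that end at one atom, the Wiberg orders at the reactant end of the path, at the transition state and at the product end come to: O1 (O1-C4 and C7-O1): 2.10, 1.84, 1.94, lowest at the transition state.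

For the passage over the boat transition state of this enol ether the calculation gives a 35.0 kcal/mol barrier in electronic energy above the reactant at its lowest located minimum at ωB97M-V/def2-TZVP//B3LYP-D3(BJ)/def2-SVP in the gas phase.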